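Bonds to make and break in this step, `C[C:9](C)=[C:6](C)[CH:3](C)[CH:2]=O>>C[C:9](C)([CH:2]=O)/[C:6](C)=[CH:3]\C`: C9-C2 forms and C2-C3 breaks. By its class are meant the steps of two public data sets, computed anew, that share its pattern of bonds formed, broken and changed in order between the same elements.

Now the reactant, atom by atom. It is an open-chain aldehyde with one carbon-carbon double bond, the one between C9 and C6. C9 carries two methyl groups and has no hydrogen. C6 carries one methyl group, also has no hydrogen, and is joined to C3. C3 carries a methyl group, a hydrogen and the formyl carbon C2. C2 has its own hydrogen and its double bond to oxygen, and that oxygen is the one atom in the molecule that is neither carbon nor hydrogen. Every atom is formally neutral, on both sides of the arrow, and the two molecules are isomers.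

C2 keeps its hydrogen and its oxygen through the step and changes partner, from C3 to C9. So the formyl group shifts from one end of the chain of C3, C6 and C9 to the other. The double bond shifts as well: C9-C6 drops to a single bond and C6-C3 rises to a double bond. No hydrogen changes place, and neither molecule as drawn holds a ring. At the saddle point the reacting atoms C2, C3, C6 and C9 form a ring of four atoms.

What is new in the product: C9 is a quaternary carbon bearing two methyl groups, the formyl carbon and C6, and the new double bond runs from C6 to C3, with C9 and the methyl group of C3 drawn on the same side of it.

Gas phase, electronic energies, barriers from the minimum at the reactant end of the path; the geometries come from B3LYP-D3(BJ)/def2-SVP. The barrier of this step: 48.2 kcal/mol at M06-2X/def2-TZVP; 50.3 kcal/mol at ωB97M-V/def2-TZVP; the move, +2.1 kcal/mol. Its class, 808 steps computed alike, has a median of +0.4 kcal/mol for that change, with eight of ten from -1.1 kcal/mol to +2.2 kcal/mol: this step lies inside that span. Between M06-2X/def2-TZVP and ωB97M-V/def2-TZVP the class's median move is small, +0.4 kcal/mol: on a next step of this class computed alike it is the allowance that counts: 1.8 kcal/mol around the barrier at M06-2X/def2-TZVP with the median added, as in eight of ten or more of these steps. For this step the sum is 48.6 kcal/mol and the barrier at ωB97M-V/def2-TZVP 50.3 kcal/mol: 1.7 kcal/mol apart, within the allowance; without the median added the miss is 2.1 kcal/mol; this step is one of the 808 steps counted.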